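`C[c:7]1[n:10][n:5][cH:4][n:3][n:1]1.CO/[CH:9]=[CH:11]/C=O>>CO[C@@H:9]1[C@H:4]2[N:5]=[N:10][C@:7](C)([N:1]=[N:3]2)[C@H:11]1C=O`

`C[c:7]1[n:10][n:5][cH:4][n:3][n:1]1.CC/[CH:9]=[CH:11]/C=O>>CC[C@H:9]1[C@H:4]2[N:5]=[N:10][C@:7](C)([N:1]=[N:3]2)[C@@H:11]1C=O`

The pair shown is made of two reactions of a single class: each time, from left to right as drawn, a Diels-Alder reaction of an azine with an alkene or allene.

The single change between the two drawings is the group on C9: a methoxy group in the methoxy member, an ethyl group in the ethyl member. On the left-hand side of each reaction stand two molecules. One is the same in both members, a six-membered ring of four nitrogens and two carbons, with a hydrogen on C4 and a methyl group on C7. The other is an open chain with the double bond C11-C9, carrying an aldehyde group on C11 and the varied group on C9. On the right-hand side stands one molecule, bicyclic, with C4 and C7 as its bridgeheads, joined by three bridges of two atoms each. Two bonds are new, C7-C11 and C4-C9, and no link between two atoms is gone. C11-C9 drops to a single bond. C7-N1, C7-N10, N3-C4 and N5-C4 are single bonds on the right, and N1-N3 and N10-N5 are double bonds. The varied group sits directly on C9 on both sides, on an atom whose bonds change: C9 is one end of the double bond on the left and carries the new bond to C4 on the right.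

Neither the kind of energy nor the medium changes: each number is an electronic reaction energy in the gas phase; a reaction energy is, for both members, the difference between the separate, relaxed molecules of the two sides, left-hand side subtracted from right-hand side; lower means further towards the negative; at 1.0 kcal/mol or less apart, two reaction energies are too close to call; reactants and products keep the structures optimised at B3LYP-D3(BJ)/def2-SVP, at whichever level their energy is computed.

For the reaction energy at B3LYP-D3(BJ)/def2-SVP the calculation returns -7.9 kcal/mol for the methoxy member and -16.5 kcal/mol for the ethyl member; the difference comes to 8.6 kcal/mol, and the lower value belongs to the ethyl member.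

At B3LYP-D3(BJ)/def2-TZVP the methoxy member shows a reaction energy of -2.3 kcal/mol, the ethyl member one of -10.1 kcal/mol, so that the ethyl member lies 7.8 kcal/mol lower.

Run the ethyl member's reaction forwards and the methoxy member's backwards, on paper: the energy of that exchange is the ethyl member's reaction energy less the methoxy member's.

The shifts from B3LYP-D3(BJ)/def2-SVP to B3LYP-D3(BJ)/def2-TZVP are +5.6 kcal/mol (the methoxy member) and +6.4 kcal/mol (the ethyl member): the difference goes from -8.6 kcal/mol to -7.8 kcal/mol, a change of 0.8 kcal/mol.

For this class the count runs over 319 pairs, which draw on 277 reactions: a pair's difference changes by a median of 0.6 kcal/mol, against 5.9 kcal/mol for a reaction energy alone, both as sizes; in eight pairs out of ten the change is 1.2 kcal/mol or less; ranking is possible at B3LYP-D3(BJ)/def2-SVP for 233 pairs: at B3LYP-D3(BJ)/def2-TZVP the ranking comes out the same in 206, opposite in none, too close to call in 27; this pair is one of the pairs counted for the class.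

For one more pair from the class, take the difference at B3LYP-D3(BJ)/def2-TZVP to be its value at B3LYP-D3(BJ)/def2-SVP: within 1.2 kcal/mol of that value eight times out of ten; the ranking is kept in 206 of 233 ranked pairs; single reaction energies are shifted at least twice as much, 5.9 kcal/mol against 0.6 kcal/mol in the median; agreement between the two settings is counted; the accuracy of either level is a separate matter.

In this pair the difference changes by 0.8 kcal/mol, within the rule's 1.2 kcal/mol; the ethyl member stays the lower member, at B3LYP-D3(BJ)/def2-SVP and at B3LYP-D3(BJ)/def2-TZVP.

How often such an estimate holds was counted on some computed cases of the class; for further cases it may hold less often.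

With the geometries unchanged, a better level, ωB97M-V/def2-TZVP, gives reaction energies of -12.7 kcal/mol for the methoxy member and -20.3 kcal/mol for the ethyl member.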